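We begin at the reactant end of the path, with the whole step written out on the board: `CC(C)C[C@@:1](C1CC1)([C:3](=[O:5])[O-:6])[N+:9](=[O:10])[O-:7]>>CC(C)C[C:1](C1CC1)=[N+:9]([O-:10])[O-:7].[C:3](=[O:5])=[O:6]`. Let us take the left side slowly, atom by atom. C1 carries four different groups: an isobutyl chain, a cyclopropyl ring, the carboxylate carbon C3 and the nitro nitrogen N9. It bears no hydrogen. The cyclopropyl ring has three carbons. C3 holds O5 by a double bond and O6 by a single bond, and O6 carries the negative charge. N9 carries a positive charge, with O10 drawn double and O7 drawn single and negative.

Now the right side, where we find two species. One is `[O:5]=[C:3]=[O:6]`, with C3 drawn double to both O5 and O6. The other is `CC(C)C[C:1](C1CC1)=[N+:9]([O-:10])[O-:7]`, in which C1 keeps its isobutyl chain and its cyclopropyl ring. There, C1 is joined to N9 by a double bond, and O10 and O7 are both drawn single and negative. Counting formal charges, we get one net negative charge on the left and one on the right, and on the right it belongs to the nitrogen fragment.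

The step drawn here, read from left to right, is a loss of carbon dioxide from a nitroacetate anion.

Let us write the changes beside the drawing. C3-C1 breaks. O6-C3 rises to a double bond. C1-N9 rises to a double bond. N9-O10 drops to a single bond.

For all that comes next, the level is B3LYP-D3(BJ)/ma-def2-SVP (with p functions on hydrogen) in a conductor-like polarizable continuum model of water, the energies are given in electronic energy and a barrier is counted from the minimum at the reactant end of the path, unless something else is named; the geometries were optimised in that medium too. And by bond order is meant the Wiberg bond order in the IAO basis.

We stop on the path and keep our eyes on C3-C1. What length and bond order does it have here? At 52% of the stretch of the path in which the bonds change, the electronic energy at B3LYP-D3(BJ)/ma-def2-SVP (with p functions on hydrogen) in a conductor-like polarizable continuum model of water is 10.6 kcal/mol above the minimum at the reactant end of the path, with C3-C1 at 2.05 Å (bond order 0.43).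

Where does the transition state lie? The transition state lies at 67% of the stretch of the path in which the bonds change. How high is the saddle point on the way to breaking C3-C1? The calculation finds a barrier that comes to 11.6 kcal/mol above the minimum at the reactant end of the path, in electronic energy at B3LYP-D3(BJ)/ma-def2-SVP (with p functions on hydrogen) in a conductor-like polarizable continuum model of water. Beside it stands a barrier that comes to 16.9 kcal/mol above the minimum at the reactant end of the path, in electronic energy at ωB97M-V/def2-TZVP//B3LYP-D3(BJ)/ma-def2-SVP (with p functions on hydrogen) in a conductor-like polarizable continuum model of water.

How far has C3-C1 come at that saddle point? Early or late is judged here by the bond order: the breaking bond has come 69% of its way at the transition state (early under 40%, late over 60%), which makes it late; the place on the way, in per cent of the stretch, is a second measure. Along the path the bonds change in one stage.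

Then we look at C3-C1 once more. At 74% of the stretch of the path in which the bonds change, the electronic energy at B3LYP-D3(BJ)/ma-def2-SVP (with p functions on hydrogen) in a conductor-like polarizable continuum model of water is 11.2 kcal/mol above the minimum at the reactant end of the path, with C3-C1 at 2.31 Å (bond order 0.19). At 74% of that stretch the path is not yet at its end: the energy there lies 7.4 kcal/mol above the minimum at the product end of the path. The calculation gives a reaction energy that comes to 3.8 kcal/mol between the minima at the two ends of the path, in electronic energy at B3LYP-D3(BJ)/ma-def2-SVP (with p functions on hydrogen) in a conductor-like polarizable continuum model of water.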